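Which bonds have to be made and broken, label by label, in `CO[C:4]([N-:8][N+:6]#[C:3]C)=[O:5]>>CO[c:4]1[n:8][n:6][c:3](C)[o:5]1`? The step drawn here, read from left to right, is a ring closure of an N-acyl nitrile imine to a 1,3,4-oxadiazole.

The one bond that forms is C3-O5. No bond breaks as drawn: every atom of the reactant is still there in the product, and both methyl groups are untouched. The remaining changes are changes of bond order. C4-O5 drops to a single bond. N8-C4 rises to a double bond. C3-N6, a triple bond on the left, drops to a double bond in the ring drawn with alternating bonds.

What is the reactant that undergoes these changes? It is an open chain running C3, N6, N8, C4, O5. N6 carries a formal positive charge and N8 a formal negative charge, and the molecule as a whole is neutral. C4 is a carbonyl carbon, and O5 is its carbonyl oxygen.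

What sits at the atoms that react? C3 bears a methyl group as well as its triple bond to N6. C4 bears a methoxy group as well as its bonds to O5 and N8.

Which atoms close the chain? O5 and C3 stand four bonds apart along it, so a new bond between them closes a ring of five atoms.

What is new in the product? The ring itself, with O5 now bound to both C3 and C4. The formal charges of the reactant are gone, and each ring nitrogen bears no substituent.

Both barriers are electronic energies in the gas phase, counted from the reactant at its lowest located minimum, on geometries from B3LYP-D3(BJ)/def2-SVP. Between B3LYP-D3(BJ)/def2-SVP and ωB97M-V/def2-TZVP this step's barrier moves by -2.3 kcal/mol: from 11.8 kcal/mol to 9.5 kcal/mol. In its class, 44 steps computed alike, the same change comes to -1.4 kcal/mol in the median and to between -2.2 kcal/mol and -1.3 kcal/mol in eight of ten: this step lies under the lower end of that span. The barrier at B3LYP-D3(BJ)/def2-SVP with the class's median added came within 0.8 kcal/mol of the barrier at ωB97M-V/def2-TZVP in eight of ten or more of these steps: allow for as much on a next step of the class. This step's own sum, 10.4 kcal/mol, misses its barrier at ωB97M-V/def2-TZVP by 0.9 kcal/mol: more than the allowance.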